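Start with what sits on the reacting atoms, and read it off the drawing: `N#CC[N:1]=[N+:9]=[N-:8].COC(=O)[CH:2]=[C:5](C)C>>COC(=O)[C@@H:2]1[N:1](CC#N)[N:9]=[N:8][C:5]1(C)C`. As drawn, from left to right, this step is a 1,3-dipolar cycloaddition of an azide to an alkene.

Which groups do you see there? Take the azide, `N#CC[N:1]=[N+:9]=[N-:8]`. Its three nitrogens make a chain, N1, N9, N8, drawn with a formal plus charge on the central N9 and a formal minus charge on the terminal N8. Which of them carries a substituent? N1 does: it bears a methylene carbon, and that carbon bears a cyano group. N8 has N9 as its one neighbour.

Now the alkene, `COC(=O)[CH:2]=[C:5](C)C`. Its double bond joins C2 to C5. What does each end bear? C2 holds one hydrogen and the ester group, a methyl ester attached through its carbonyl carbon. C5 holds two methyl groups and no hydrogen. The two ends of the alkene differ as drawn, and so do the two ends of the azide chain.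

Which atom meets which? The labels pair N1 with C2 and N8 with C5. Two bonds form: N1-C2 and N8-C5. C2-C5 drops to a single bond, and N1-N9 drops to a single bond.

New in the product is a ring of five atoms, three nitrogens and two carbons, drawn with a double bond between N9 and N8 and with no formal charge left on any nitrogen. N1 now bears C2, N9 and the methylene carbon with its cyano group. C2 bears N1, its hydrogen and the ester group, and it is drawn with a defined configuration. C5 bears N8 and its two methyl groups.

B3LYP-D3(BJ)/def2-SVP, gas phase, for energies, geometries and harmonic frequencies alike; in this class two molecules meet at the saddle point, and both barriers count from the separated molecules. Added here is the change in zero-point energy, the energy that a molecule's vibrations keep even at absolute zero. In electronic energy 12.6 kcal/mol, with zero-point energy 13.9 kcal/mol: this reaction's correction comes to +1.3 kcal/mol. 470 reactions counted for the class: a median correction of +1.1 kcal/mol, four in five between +0.9 kcal/mol and +1.4 kcal/mol. For a further reaction of the class: its electronic barrier plus 1.1 kcal/mol, margin 0.3 kcal/mol: enough in at least four of five counted reactions. Here: 13.7 kcal/mol by the sum, 13.9 kcal/mol by the calculation: 0.2 kcal/mol apart, inside the margin.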